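`C/[N:3]=[CH:4]/[O:8][C:6](=O)c1ccco1>>C[N:3]([CH:4]=[O:8])[C:6](=O)c1ccco1`

`C/[N:3]=[CH:4]/[O:8][CH:6]=O>>C[N:3]([CH:4]=[O:8])[CH:6]=O`

Taken from left to right as drawn, the one reaction is a Mumm rearrangement and so is the other.

The two structures differ at one position: C6 bears a 2-furyl group in the 2-furyl member and a hydrogen atom in the hydrogen member. On the left-hand side of each reaction stands an open chain in which N3, carrying a methyl group, is doubly bonded to C4, and C4 is singly bonded to O8, which is bonded in turn to the carbonyl carbon C6. On the right-hand side stands an isomer branched at N3: this nitrogen is bonded to its methyl group, to C4 and to C6, and C4 and C6 are both carbonyl carbons. The bond changes are the same in both members. The N3-C6 bond is new, and the O8-C6 bond is lost. C4-O8 rises to a double bond, and C4-N3 drops to a single bond. The varied group stands directly on C6, an atom whose bonds change, on both sides of each reaction. In the 2-furyl member it is a five-membered ring with one oxygen atom, attached to C6 through a ring carbon. The group lies two bonds from O8 on the left-hand side and two bonds from N3 on the right-hand side.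

The reaction energies compared are electronic ones, from the single level B3LYP-D3(BJ)/def2-SVP; reactants and products keep their gas-phase structures, and the solvent model is applied to these in a single-point calculation; for both members the reaction energy is taken between the reactant and the product, each at its lowest located minimum, right-hand side less left-hand side; which member has the lower, that is the more negative, reaction energy is said only for differences above 1.0 kcal/mol. The reaction energies in the gas phase are -21.5 kcal/mol (the 2-furyl member) and -23.0 kcal/mol (the hydrogen member); the difference comes to 1.5 kcal/mol, and the lower value belongs to the hydrogen member. For the reaction energy in a conductor-like polarizable continuum model of toluene the calculation returns -21.4 kcal/mol for the 2-furyl member and -24.0 kcal/mol for the hydrogen member; the hydrogen member's reaction energy is the lower of the two, by 2.6 kcal/mol. Subtracting the 2-furyl member's reaction energy from the hydrogen member's gives the energy of a formal exchange: the hydrogen member's reaction forwards, the 2-furyl member's backwards. Putting the conductor-like model of toluene in place of the gas phase shifts the 2-furyl member's reaction energy by +0.1 kcal/mol and the hydrogen member's by -1.0 kcal/mol: the difference goes from -1.5 kcal/mol to -2.6 kcal/mol, a change of 1.1 kcal/mol. The count for this class covers 136 pairs built from 109 reactions: signs aside, the median is 0.5 kcal/mol for a reaction energy's shift and 0.3 kcal/mol for a difference's change, and 0.6 kcal/mol bounds the change in eight pairs out of ten; ranking is possible in the gas phase for 96 pairs: in the conductor-like model of toluene the ranking comes out the same in 93, opposite in none, too close to call in 3; that count includes this pair. For one more pair from the class, the difference in the gas phase is kept as the estimate in the conductor-like model of toluene, with 0.6 kcal/mol either way covering eight cases out of ten; the lower member stays the lower in 93 of 96 pairs that can be ranked; one reaction energy alone shifts by 0.5 kcal/mol in the median, more than the 0.3 kcal/mol of a difference but short of double; the 0.6 kcal/mol reflects how the differences scatter, not how accurate the continuum model is. In this pair the difference changes by 1.1 kcal/mol, outside the rule's 0.6 kcal/mol; and the hydrogen member keeps the lower reaction energy from the gas phase to the conductor-like model of toluene.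

How often such an estimate holds was counted on some computed cases of the class; for further cases it may hold less often.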